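A: Start with the groups on the reacting atoms in `COC(=O)O[C:5](=[CH2:8])[CH2:1][Se@@:7](C)=[O:2]>>COC(=O)O[C:5]([CH2:8][O:2][Se:7]C)=[CH2:1]`. On the left, Se7 carries a methyl group and the oxygen O2, and it sits on the methylene carbon C1. The neighbour of C1 is C5, which bears the carbonate oxygen and a double bond to the methylene end C8.

B: And the right side?

A: O2 sits on C8 and on Se7, which keeps its methyl group, and the carbonate stays on C5. C8-O2 forms and C1-Se7 breaks. C5-C1 rises to a double bond, C8-C5 drops to a single bond, and Se7-O2 drops to a single bond. Counting O2, Se7, C1, C5 and C8, the reacting atoms form a ring of five atoms at the transition state.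

A: The step drawn here, read from left to right, is a [2,3]-sigmatropic rearrangement of an allylic sulfoxide or selenoxide (the Mislow-Evans type).

B: What is open, then? How high is the barrier of this step, and does that number move when the kind of energy or the level is exchanged?

A: Take the convention at the start: energies are given in electronic energy at ωB97M-V/def2-TZVP//B3LYP-D3(BJ)/def2-SVP in the gas phase and a barrier is counted from the reactant at its lowest located minimum, unless something else is named. On that footing the calculation gives a 20.7 kcal/mol barrier in electronic energy above the reactant at its lowest located minimum at ωB97M-V/def2-TZVP//B3LYP-D3(BJ)/def2-SVP in the gas phase.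

B: What happens once vibrations enter?

A: Zero-point energy is the vibrational energy a molecule retains even in its lowest vibrational state. With that term, the saddle point comes out at a 19.8 kcal/mol barrier in electronic energy with zero-point energy above the reactant at its lowest located minimum at ωB97M-V/def2-TZVP//B3LYP-D3(BJ)/def2-SVP in the gas phase. Enthalpy gives a 19.6 kcal/mol barrier in enthalpy above the reactant at its lowest located minimum at ωB97M-V/def2-TZVP//B3LYP-D3(BJ)/def2-SVP in the gas phase.

B: And free energy?

A: The harmonic treatment yields a 19.7 kcal/mol barrier in free energy (harmonic, 1 atm) above the reactant at its lowest located minimum at ωB97M-V/def2-TZVP//B3LYP-D3(BJ)/def2-SVP in the gas phase. The other standard state yields a 19.7 kcal/mol barrier in free energy (harmonic, 1 M) above the reactant at its lowest located minimum at ωB97M-V/def2-TZVP//B3LYP-D3(BJ)/def2-SVP in the gas phase. Treating the low modes after Grimme brings a 19.8 kcal/mol barrier in free energy (low modes after Grimme, 1 atm) above the reactant at its lowest located minimum at ωB97M-V/def2-TZVP//B3LYP-D3(BJ)/def2-SVP in the gas phase. Its other standard state brings a 19.8 kcal/mol barrier in free energy (low modes after Grimme, 1 M) above the reactant at its lowest located minimum at ωB97M-V/def2-TZVP//B3LYP-D3(BJ)/def2-SVP in the gas phase.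

B: How far do these kinds move the barrier at the geometry's own level?

A: At B3LYP-D3(BJ)/def2-SVP in the gas phase, electronic energy with zero-point energy in place of electronic energy moves the barrier, counted from the reactant at its lowest located minimum, by 0.9 kcal/mol: the two values count as about the same. Next, at B3LYP-D3(BJ)/def2-SVP in the gas phase, enthalpy in place of electronic energy lowers the barrier, counted from the reactant at its lowest located minimum, by 1.1 kcal/mol. At B3LYP-D3(BJ)/def2-SVP in the gas phase, free energy (low modes after Grimme, 1 atm) in place of electronic energy moves the barrier, counted from the reactant at its lowest located minimum, by 0.9 kcal/mol: the two values count as about the same. At B3LYP-D3(BJ)/def2-SVP in the gas phase, free energy (low modes after Grimme, 1 M) in place of electronic energy moves the barrier, counted from the reactant at its lowest located minimum, by 0.9 kcal/mol: the two values count as about the same.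

B: Now the level. What do other levels give on the same structures?

A: On the geometries optimised at B3LYP-D3(BJ)/def2-SVP, the saddle point's and those of the minima on both sides, the barrier in electronic energy above the reactant at its lowest located minimum in the gas phase comes to 13.0 kcal/mol at B3LYP-D3(BJ)/def2-SVP, 18.3 kcal/mol at M06-2X/6-31G(d), 21.2 kcal/mol at M06-2X/def2-TZVP and 20.7 kcal/mol at ωB97M-V/def2-TZVP.

B: And each shift against the geometry's own level?

A: Going from B3LYP-D3(BJ)/def2-SVP to M06-2X/6-31G(d)//B3LYP-D3(BJ)/def2-SVP, in electronic energy in the gas phase, raises the barrier, counted from the reactant at its lowest located minimum, by 5.3 kcal/mol. Going from B3LYP-D3(BJ)/def2-SVP to M06-2X/def2-TZVP//B3LYP-D3(BJ)/def2-SVP, in electronic energy in the gas phase, raises the barrier, counted from the reactant at its lowest located minimum, by 8.2 kcal/mol.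

B: Where does the step lead?

A: The step has a -13.9 kcal/mol reaction energy in electronic energy between the minima at the two ends of the path at ωB97M-V/def2-TZVP//B3LYP-D3(BJ)/def2-SVP in the gas phase. The geometry's own level gives a -18.7 kcal/mol reaction energy in electronic energy between the minima at the two ends of the path at B3LYP-D3(BJ)/def2-SVP in the gas phase.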